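`CC(C)C[C:9]([C:7](C)=[O:6])=[C:3]=[O:2].[CH:10]#[CH:1]>>CC(C)C[c:9]1[c:7](C)[o:6][cH:10][cH:1][c:3]1=[O:2]`

`C[C:7](=[O:6])[C:9](C(F)(F)F)=[C:3]=[O:2].[CH:10]#[CH:1]>>C[c:7]1[o:6][cH:10][cH:1][c:3](=[O:2])[c:9]1C(F)(F)F`

As drawn, from left to right, either reaction is a [4+2] cycloaddition of an alpha-oxoketene with an alkyne to a 4H-pyran-4-one.

The single change between the two structures is the group on C9: an isobutyl group in the isobutyl member, a trifluoromethyl group in the trifluoromethyl member. In each member, C9 is bonded to two further carbons: C3, the ketene carbon, which carries O2, and C7, the carbonyl carbon of an acetyl group, which carries O6 and a methyl group. The partner in each member is ethyne, with the triple bond C10-C1. Two bonds form, O6-C10 and C3-C1, and as drawn no bond breaks. C7-C9 rises to a double bond, O6-C7 drops to a single bond, C9-C3 drops to a single bond, and C10-C1 becomes a double bond. The varied group stands on C9, which takes part in neither new bond. C9 is bonded directly to C3, an atom of one new bond, and stands two bonds from O6, an atom of the other. Each product is a six-membered ring holding one oxygen atom. Round that ring the atoms run O6, C10, C1, C3, C9, C7, with O2 as the carbonyl oxygen on C3, the methyl group on C7 and the varied group on C9.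

A barrier means, for both members, the height above the separated molecules; the numbers compared are electronic energies at B3LYP-D3(BJ)/def2-SVP; at 1.0 kcal/mol or less a gap counts as too close to call; the geometries come from the gas phase for both media. In the gas phase, the isobutyl member has a barrier of 18.2 kcal/mol and the trifluoromethyl member one of 15.1 kcal/mol: the trifluoromethyl member has the lower barrier, by 3.1 kcal/mol. The isobutyl member's barrier stands at 19.6 kcal/mol and the trifluoromethyl member's at 16.3 kcal/mol in a conductor-like polarizable continuum model of toluene, a gap of 3.3 kcal/mol with the trifluoromethyl member as the lower. Set against the gas phase, the conductor-like model of toluene moves the isobutyl member's barrier by +1.4 kcal/mol and the trifluoromethyl member's by +1.2 kcal/mol: the gap (the trifluoromethyl member's barrier less the isobutyl member's) goes from -3.1 kcal/mol to -3.3 kcal/mol and so moves by 0.2 kcal/mol. Among 299 counted pairs that 216 reactions of the class form, by size, the median move is 1.4 kcal/mol for a barrier and 0.2 kcal/mol for a gap, and eight gaps of ten move by 0.4 kcal/mol or less; where the gap is called in the gas phase, in 196 pairs, the order holds in the conductor-like model of toluene in 181, turns in none and is too close to call in 15; this pair is among those counted. Where a further pair of the class comes in, take the gap in the gas phase as the estimate of the gap in the conductor-like model of toluene, usually to within 0.4 kcal/mol; against a gap's 0.2 kcal/mol, a barrier's own median move is 1.4 kcal/mol: twice as much or more; none of these numbers says how accurate the continuum model is. For this pair the gap's move is 0.2 kcal/mol: within the 0.4 kcal/mol that covers eight cases of ten; the pair's order holds: the trifluoromethyl member has the lower barrier in the gas phase and in the conductor-like model of toluene.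

How often such an estimate holds was counted on some computed cases of the class; for further cases it may hold less often.

On the same geometries the more reliable ωB97M-V/def2-TZVP gives gas-phase barriers of 24.6 kcal/mol for the isobutyl member and 22.4 kcal/mol for the trifluoromethyl member.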